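Here is the drawing: `CC[O:3][c:6]1ccc[cH:9][c:4]1-[c:5]1[c:7]([CH3:2])cc(-c2nc3ccc(F)cc3c(N[C@H](C)C(=O)O)c2C#N)c[cH:8]1` Begin at the free end, the carboxylic acid. Its neighbouring stereocentre carries a methyl group and an amine nitrogen, an alanine unit in short. That nitrogen sits on a quinoline, which also bears a nitrile on the next carbon along and a fluorine on its benzo ring. From the carbon beside the quinoline nitrogen, a single bond runs out to a benzene ring, the one holding C5, C7 and C8. C5 then reaches across to C4, which belongs to a second benzene ring, and that ring holds C6, C9 and the ethyl ether through O3. Here the walk stops, at the bond that turns.

The motion is the passage of two joined aromatic rings through one plane. The quinoline end and its amino acid simply ride along with C5. OrbMol v2, a neural network potential, gave the geometries and energies. Now for the groups flanking the axis. Around C4-C5, C9 bears a hydrogen, C6 bears an ether oxygen, C8 bears a hydrogen and C7 bears a methyl group.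

That leaves questions the drawing cannot settle. How far does the axis turn on its way through? Which atoms come nearest as the rings go by? Does the C4-C5 bond stretch at the crossing, and does the angle at C5 open? How much energy does the crossing cost, and do start and end come out level?

Follow the turn through its three points. The twist about C4-C5 is about 70° at the start, 0° at the saddle point and about 70° at the end. At the saddle point the dihedral angle C6-C4-C5-C7 comes to 180°. In the flat form C6 lines up with C8, and C9 with C7. Two contacts deserve attention here. Where C6 passes C8, the nearest approach is O3···H8 at 1.91 Å. Where C9 passes C7, H9···H2 closes to 1.90 Å at the saddle point. Then comes the frame around them. At the start C4-C5 is 1.49 Å, at the saddle point 1.51 Å, at the end 1.49 Å. The angle C4-C5-C7 moves from 121° through 125° at the saddle point to 121°.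

The potential was trained to reproduce ωB97M-V/def2-TZVPD results. Time for the energies. Read electronic energy, gas phase, counted from the starting form, unless said otherwise. The crossing costs a 15.2 kcal/mol barrier in electronic energy, and thermal terms turn that into a free energy barrier of 17.2 kcal/mol at 298 K (low modes after Grimme). Only one starting conformer was followed. End minus start comes to 0.2 kcal/mol in electronic energy, and the two count as level. In free energy at 298 K the end lies at 0.3 kcal/mol against the start. A second flat form, C6 beside C7, was left out.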